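`FC(c1c(c(C#N)[cH:3][c:6]([C:5]([N:7]2[CH2:2]C=C(C)[CH2:4]2)=[O:1])c1)O)(F)F`

The molecule holds two rings: a five-membered ring containing N7 and one carbon-carbon double bond, with a methyl group on that double bond, and a benzene ring bearing trifluoromethyl, hydroxyl and nitrile groups. A carbonyl group links them, its carbon C5 bonded to N7 of the first ring and to C6 of the second. The structure is `FC(c1c(c(C#N)[cH:3][c:6]([C:5]([N:7]2[CH2:2]C=C(C)[CH2:4]2)=[O:1])c1)O)(F)F`. The moving part is the bond C5-N7, which joins the carbonyl carbon to the ring nitrogen. No bond forms or breaks: this is a rotation around the bond from carbon to nitrogen of a tertiary amide. The answer gives a forecast made from the drawing alone, and then the calculation. The energies and coordinates were computed with the neural network potential OrbMol v2.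

The forecaster took the barrier to come mainly from losing the donation of the nitrogen lone pair into the carbonyl as the amide plane twisted. The aryl group on C5 was judged to be turned out of that plane and to compete only weakly, lowering the barrier less than full conjugation would, though benzoyl amides were still placed below simple acetyl ones. The nitrile and trifluoromethyl groups made the benzene ring strongly electron-poor, and the forecaster reasoned that the carbonyl then demanded the lone pair more strongly, raising the barrier slightly, while the phenol hydroxyl gave back only a little. The five-membered ring tied back C2 and C4, leaving little strain in the planar ground state to relieve, and its alkene pulled slightly on the nitrogen, making it a somewhat poorer donor than in a saturated ring. The methyl group lay beyond C4, far from O1 and the aryl group, and the two forms were therefore taken to be nearly equal in energy. With nothing around the molecule to stabilise the polar ground state, the forecaster allowed no extra height for that effect. At the saddle point the nitrogen was pictured as pyramidalising and the lone pair as uncoupled, with the C5-N7 bond stretching.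

Energies are gas-phase electronic energy, counted from the first minimum. The rotation requires a climb of 13.6 kcal/mol to the saddle point. A single initial conformer stands behind the barrier. The forecast of 14.5 kcal/mol for the barrier lay 0.9 kcal/mol too high. The end minus the start comes to 0.1 kcal/mol, and the two count as level. In the form it leaves C4 stands on the side of O1, and in the form it reaches C2 does. Just one of the two ways over the top was followed. Two dihedral angles follow the turn. The dihedral angle O1-C5-N7-C2 passes from about 160° through 61° in the transition structure to about -5°. The torsion angle O1-C5-N7-C4 moves from about 5° in the form it leaves to -62° in the transition state and to about -160° in the form it reaches. At the saddle point C4 and C2 straddle the carbonyl plane and lean toward O1. At the transition state C5-N7 stands at 1.43 Å; it is 1.36 Å in the form it leaves and 1.36 Å in the form it reaches. The guess for the axis at the saddle point, 1.45 Å, came out 0.02 Å too long. The sum of the three bond angles at N7 moves from 356° through about 335° in the transition structure to 356°. At the saddle point C5-O1 measures 1.21 Å; it is 1.22 Å in the form it leaves and 1.22 Å in the form it reaches. The potential was trained to match ωB97M-V/def2-TZVPD. Attention now moves to the benzene ring. C5-C6 is 1.50 Å in the form it leaves, 1.49 Å at the saddle point and 1.50 Å in the form it reaches. The twist about C5-C6 (zero when flat) goes from about 45° in the form it leaves to about 0° at the transition state and to about 45° in the form it reaches. The group joined through C5-C6 turns as well.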